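`C[C:2](C)([CH2:4]CC#N)[N+:7](C)(C)[O-:8]`

Start with what sits around the reacting atoms. C2 carries two methyl groups and is bonded to N7. N7 carries two methyl groups of its own and the oxygen O8, with a formal plus charge on N7 and a formal minus charge on O8. Next to C2 stands C4, a methylene carbon that holds H4 and a short chain ending in a cyano group, one carbon away from C4.

The step as drawn is `C[C:2](C)([CH2:4]CC#N)[N+:7](C)(C)[O-:8]>>C[C:2](C)=[CH:4]CC#N.C[N:7](C)[OH:8]`.

As drawn, from left to right, this step is a Cope elimination.

Read from left to right, O8 takes H4 from C4. The H4-O8 bond forms, the H4-C4 bond breaks, the C2-N7 bond breaks, and C4-C2 rises to a double bond.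

From the structures alone, the forecaster reasoned that O8 would act as a strong internal base. The forecaster reasoned that the plus charge on N7 would make breaking C2-N7 easy once the hydrogen transfer was underway. The tertiary carbon C2 and the trisubstituted double bond should bring the barrier down. The forecaster thought that the cyano group would help the transfer of H4 a little. The forecaster concluded that the barrier should sit on the lower side of the range it had in mind.

For the whole step, the forecaster reasoned that neutral products and a strong new oxygen-hydrogen bond would count in favour, against the lost carbon-hydrogen and carbon-nitrogen bonds. The forecaster concluded that the step should be exothermic.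

Now for the energies. The setting, unless another is named: electronic energy, ωB97M-V/def2-TZVP//B3LYP-D3(BJ)/def2-SVP, the gas phase, with a barrier measured from the reactant at its lowest located minimum. The calculation puts the climb at a barrier of 25.7 kcal/mol at ωB97M-V/def2-TZVP//B3LYP-D3(BJ)/def2-SVP in the gas phase, in electronic energy, above the reactant at its lowest located minimum.

The blind forecast of 24.0 kcal/mol for the barrier in electronic energy above the reactant at its lowest located minimum at ωB97M-V/def2-TZVP//B3LYP-D3(BJ)/def2-SVP in the gas phase was 1.7 kcal/mol too low, which counts as a hit.

The path itself offers a second place to start the count. Taken that way, the saddle point stands at a barrier of 22.6 kcal/mol at ωB97M-V/def2-TZVP//B3LYP-D3(BJ)/def2-SVP in the gas phase, in electronic energy, above the minimum at the reactant end of the path.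

The next question is the level of theory. One set of structures, the saddle point and the minima on both sides as optimised at B3LYP-D3(BJ)/def2-SVP, gives a barrier in electronic energy above the reactant at its lowest located minimum in the gas phase of 15.5 kcal/mol at B3LYP-D3(BJ)/def2-SVP, 19.4 kcal/mol at B3LYP-D3(BJ)/6-31G(d), 18.3 kcal/mol at B3LYP-D3(BJ)/def2-TZVP, 26.8 kcal/mol at M06-2X/6-31G(d) and 25.7 kcal/mol at ωB97M-V/def2-TZVP. Set against the level of the geometries, in electronic energy in the gas phase, the change from B3LYP-D3(BJ)/def2-SVP to B3LYP-D3(BJ)/6-31G(d)//B3LYP-D3(BJ)/def2-SVP raises the barrier, counted from the reactant at its lowest located minimum, by 3.9 kcal/mol. The second comparison is this: in electronic energy in the gas phase, the change from B3LYP-D3(BJ)/def2-SVP to B3LYP-D3(BJ)/def2-TZVP//B3LYP-D3(BJ)/def2-SVP raises the barrier, counted from the reactant at its lowest located minimum, by 2.8 kcal/mol. The third brings in another functional: in electronic energy in the gas phase, the change from B3LYP-D3(BJ)/def2-SVP to M06-2X/6-31G(d)//B3LYP-D3(BJ)/def2-SVP raises the barrier, counted from the reactant at its lowest located minimum, by 11.3 kcal/mol.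

Solvent comes last, with two solvents and two continuum models for each. The barrier, counted from the reactant at its lowest located minimum, rises by 4.2 kcal/mol on the way from the gas phase into a conductor-like polarizable continuum model of acetonitrile, at B3LYP-D3(BJ)/def2-SVP, in electronic energy. The second model of that solvent tells its own story: the barrier, counted from the reactant at its lowest located minimum, rises by 3.4 kcal/mol on the way from the gas phase into the SMD (solvation model based on density) continuum model of acetonitrile, at B3LYP-D3(BJ)/def2-SVP, in electronic energy. Turning to the other solvent, the barrier, counted from the reactant at its lowest located minimum, rises by 2.4 kcal/mol on the way from the gas phase into a conductor-like polarizable continuum model of toluene, at B3LYP-D3(BJ)/def2-SVP, in electronic energy. Its second model completes the set: the barrier, counted from the reactant at its lowest located minimum, rises by 1.4 kcal/mol on the way from the gas phase into the SMD (solvation model based on density) continuum model of toluene, at B3LYP-D3(BJ)/def2-SVP, in electronic energy.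

That leaves where the step leads. The path ends with a -4.7 kcal/mol reaction energy at ωB97M-V/def2-TZVP//B3LYP-D3(BJ)/def2-SVP in the gas phase, in electronic energy, between the minima at the two ends of the path. The geometry's own level shows a -9.1 kcal/mol reaction energy at B3LYP-D3(BJ)/def2-SVP in the gas phase, in electronic energy, between the minima at the two ends of the path. The calculation also has a 4.6 kcal/mol reaction energy at ωB97M-V/def2-TZVP//B3LYP-D3(BJ)/def2-SVP in the gas phase, in electronic energy, between the separate, relaxed molecules of the two sides.

The blind forecast of -10.0 kcal/mol for the reaction energy in electronic energy between the separate, relaxed molecules of the two sides at ωB97M-V/def2-TZVP//B3LYP-D3(BJ)/def2-SVP in the gas phase was 14.6 kcal/mol too low.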